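In `Fc1cccc([N:1]=[N+:4]=[N-:7])c1.C[C:9](C)=[CH2:8]>>C[C:9]1(C)[N:1](c2cccc(F)c2)[N:4]=[N:7][CH2:8]1`, the bonds to be made are N1-C9 and N7-C8. Of the bonds already present, N1-N4 drops to a single bond and C9-C8 drops to a single bond.

The step drawn here, read from left to right, is a 1,3-dipolar cycloaddition of an azide to an alkene.

What is the first molecule? It is an aryl azide: a benzene ring with a fluorine atom on one carbon and a chain of three nitrogens on the carbon meta to it. N1 is the azide nitrogen attached to the ring. N4 is the middle nitrogen, with a formal positive charge, and N7 is the terminal nitrogen, with a formal negative charge. N7 bears nothing beyond N4. The fluorine atom and the ring carbon that carries it are outside the set of reacting atoms.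

What is the second molecule? It is isobutene, a four-carbon alkene whose double bond joins C9 and C8. C9 carries two methyl groups, and C8 is a methylene end with two hydrogens.

Which end of the azide meets which end of the alkene? As drawn, the aryl-bearing N1 bonds to C9, the carbon with the two methyl groups. The terminal N7 bonds to the methylene carbon C8.

What is new in the product? A five-membered ring of N1, N4, N7, C8 and C9 has closed, and every atom in it is drawn uncharged. N1 now bears the aryl group, N4 and C9. C9 bears its two methyl groups, N1 and C8. C8 is a methylene between C9 and N7.

The geometries come from B3LYP-D3(BJ)/def2-SVP; the barriers, electronic energies in the gas phase, count from the separated molecules. This step's barrier reads 13.1 kcal/mol at B3LYP-D3(BJ)/def2-SVP and 17.0 kcal/mol at B3LYP-D3(BJ)/def2-TZVP, a move by +3.9 kcal/mol. The class's own record, 443 steps computed alike: a median move of +4.2 kcal/mol, eight of ten from +3.4 kcal/mol to +5.3 kcal/mol: this step lies inside that span. A next step of this class computed alike: its barrier at B3LYP-D3(BJ)/def2-SVP plus the class's median, give or take 1.1 kcal/mol, is what to expect at B3LYP-D3(BJ)/def2-TZVP: it held in eight of ten or more of these steps. For this step too the sum came within the allowance: 17.3 kcal/mol, 0.3 kcal/mol from its barrier at B3LYP-D3(BJ)/def2-TZVP.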